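The reactant `CC(O)(C[CH:2](C)C)[C:8](O)=[O:9]` is a neutral alpha-hydroxy carboxylic acid: the carboxyl carbon C8, which bears a hydroxyl group and the doubly bonded oxygen O9, stands on a carbon that also carries a methyl group and a hydroxyl group, and a methylene group links that carbon to C2, a tertiary carbon with two methyl groups and the hydrogen H2. The product as drawn is `CC1(O)C[C:2](C)(C)[C:8]1(O)[OH:9]`. The class of this step gathers steps that start from one molecule, drawn from two public data sets and recomputed at one level, in each of which, as here, a carbon-carbon bond forms, a hydrogen-oxygen bond forms, a carbon-hydrogen bond breaks and a carbon-oxygen double bond becomes a single bond. The class takes in which changing bonds share an atom and leaves out all else in a structure; in size the members go up to 10 non-hydrogen atoms. Reactant and product are isomers, so the step is a rearrangement of one molecule. Two carbons, the methylene carbon and the carbon bearing the methyl and hydroxyl groups, stand between C2 and C8 in the reactant, and no bond joins C2 to C8 there. C8 has three neighbours in the reactant. In this step the C2-H2 bond breaks, and the former H2 is bonded to O9 through the new O9-H2 bond. The new C2-C8 bond forms between the tertiary carbon and the carboxyl carbon, and C8-O9 drops to a single bond. At the saddle point the reacting atoms make up a ring of four atoms, taken round as C2, H2, O9 and C8. New in the product is a carbocycle of four carbons, closed by C2-C8. C2 now bears no hydrogen, and C8 now bears two hydroxyl groups, one of them made of O9 and H2. The two barriers are taken from the minimum at the reactant end of the path; one level serves throughout, B3LYP-D3(BJ)/def2-SVP, for geometries and harmonic frequencies too; free energies are for an ideal gas at 1 atm, 298.15 K; in this class one molecule passes through the saddle point. Zero-point energy, thermal enthalpy and entropy all change on the way up; the first two changes, and minus the temperature times the third, make the electronic barrier a free energy of activation. -2.9 kcal/mol: that is the correction of this step, whose barrier is 89.1 kcal/mol in electronic energy and 86.2 kcal/mol in free energy. 96 steps of the class are counted: their median correction is -2.3 kcal/mol, and four of five run from -3.3 kcal/mol to -1.1 kcal/mol; this step's correction lies inside that range. The rule to carry over: electronic barrier less 2.3 kcal/mol gives the barrier in free energy, within 1.2 kcal/mol for at least four in five counted steps. 89.1 kcal/mol less 2.3 kcal/mol leaves 86.8 kcal/mol; computed: 86.2 kcal/mol; the gap, 0.6 kcal/mol, lies inside the margin.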